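I start with the ring of five atoms in which the bonds change, and I write the step out: `C[CH:9]=[N+:8]=[N-:3].C[C:2](C1CCCC1)=[CH2:1]>>C[C@@H:9]1[N:8]=[N:3][CH2:1][C@@:2]1(C)C1CCCC1`. I walk around that ring by label. C9 carries a methyl group and one hydrogen, and it is bonded to N8, which is bonded to N3. That is the diazo end. C2 carries a methyl group and the cyclopentyl ring, and it is double-bonded to the methylene carbon C1. That is the alkene end. Two bonds form: C9-C2 and N3-C1. C9-N8 drops to a single bond. C2-C1 drops to a single bond. The five atoms close into a ring, with N8 and N3 joined by a double bond.

As drawn, from left to right, this step is a 1,3-dipolar cycloaddition of a diazo compound to an alkene.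

Now my questions. How high is the saddle point? From which starting point do I count it? Does the number stay put when the level changes on the same geometries?

I need a convention before any energy: here the level is ωB97M-V/def2-TZVP//B3LYP-D3(BJ)/def2-SVP in the gas phase, energies are told in electronic energy and a barrier is measured from the separated molecules, save where something else is named. The calculation gives a barrier of 17.4 kcal/mol at ωB97M-V/def2-TZVP//B3LYP-D3(BJ)/def2-SVP in the gas phase, in electronic energy, above the separated molecules.

That count starts from two molecules apart. The partners also form a complex, and that minimum is a starting point of its own. From there the climb comes out as a barrier of 20.7 kcal/mol at ωB97M-V/def2-TZVP//B3LYP-D3(BJ)/def2-SVP in the gas phase, in electronic energy, above the complex of the two partners.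

How far apart do the two starting points lie? I go to the level of the geometry for that. Counted from the complex of the two partners the barrier in electronic energy at B3LYP-D3(BJ)/def2-SVP in the gas phase is 4.5 kcal/mol higher than counted from the separated molecules. One caution: in a basis of this size each partner borrows the other's basis functions once the two are close, which lowers the complex and the transition state by a few kcal/mol against the separated molecules (basis-set superposition).

Now I hold the geometries still and change the level. What does each one give? On the geometries optimised at B3LYP-D3(BJ)/def2-SVP, the saddle point's and those of the minima on both sides, the barrier in electronic energy above the separated molecules in the gas phase comes to 13.8 kcal/mol at B3LYP-D3(BJ)/def2-SVP, 12.3 kcal/mol at B3LYP-D3(BJ)/6-31G(d), 16.5 kcal/mol at B3LYP-D3(BJ)/def2-TZVP, 19.2 kcal/mol at ωB97X-D/def2-TZVP and 17.4 kcal/mol at ωB97M-V/def2-TZVP.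

I take each shift against the level of the geometry in turn. To begin, in electronic energy in the gas phase, the change from B3LYP-D3(BJ)/def2-SVP to B3LYP-D3(BJ)/6-31G(d)//B3LYP-D3(BJ)/def2-SVP lowers the barrier, counted from the separated molecules, by 1.5 kcal/mol. Next, in electronic energy in the gas phase, the change from B3LYP-D3(BJ)/def2-SVP to B3LYP-D3(BJ)/def2-TZVP//B3LYP-D3(BJ)/def2-SVP raises the barrier, counted from the separated molecules, by 2.7 kcal/mol. Then, in electronic energy in the gas phase, the change from B3LYP-D3(BJ)/def2-SVP to ωB97X-D/def2-TZVP//B3LYP-D3(BJ)/def2-SVP raises the barrier, counted from the separated molecules, by 5.4 kcal/mol.

Where does the step lead? I close on the two ends of the path.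

The step has a reaction energy of -27.6 kcal/mol at B3LYP-D3(BJ)/def2-SVP in the gas phase, in electronic energy, between the minima at the two ends of the path. It also has a reaction energy of -35.2 kcal/mol at ωB97M-V/def2-TZVP//B3LYP-D3(BJ)/def2-SVP in the gas phase, in electronic energy, between the minima at the two ends of the path.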